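Student: Take this step, `CC(=O)[CH:2]=[N+:7]=[N-:1].C/[CH:5]=[CH:6]/C=O>>CC(=O)[C@H:2]1[N:7]=[N:1][C@H:6](C=O)[C@H:5]1C`. Which bonds have to be made and broken, and what is each molecule?

Tutor: Two bonds have to be made, C2-C5 and N1-C6, and both are new on the product side. As drawn, from left to right, this step is a 1,3-dipolar cycloaddition of a diazo compound to an alkene. No pair of bonded atoms is parted outright. C2-N7 drops to a single bond, and C5-C6 drops to a single bond. Now the left side. The diazo compound `CC(=O)[CH:2]=[N+:7]=[N-:1]` has an acetyl group and one hydrogen on C2. Its chain runs from C2 through N7 to N1, with a formal positive charge on N7 and a formal negative charge on N1. The alkene `C/[CH:5]=[CH:6]/C=O` is crotonaldehyde, drawn as the trans isomer. C5 bears a methyl group and one hydrogen, and C6 bears the aldehyde group and one hydrogen. Now the right side. The product `CC(=O)[C@H:2]1[N:7]=[N:1][C@H:6](C=O)[C@H:5]1C` is a pyrazoline, a neutral five-membered ring with two adjacent, doubly bonded nitrogens. In the labelled drawing, the ring runs C2, N7, N1, C6, C5 and back to C2. C2, C5 and C6 are each drawn as a stereocentre with a defined configuration.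

Each reaction energy is taken between the separate, relaxed molecules of the two sides; all energies are electronic energies in the gas phase; the geometries come from B3LYP-D3(BJ)/def2-SVP and stay the same at both levels. The reaction energy of this step is -10.8 kcal/mol at B3LYP/def2-SVP, -18.5 kcal/mol at B3LYP-D3(BJ)/def2-SVP: a shift of -7.7 kcal/mol. Within the class, over 719 counted steps, shifts run from -9.7 kcal/mol to -6.3 kcal/mol in eight cases of ten, with a median of -7.8 kcal/mol; among those counted, this step lies inside that span. On a further step of the class, take 7.8 kcal/mol off its reaction energy at B3LYP/def2-SVP to estimate the one at B3LYP-D3(BJ)/def2-SVP, allowing 1.9 kcal/mol, as far as that span reaches from the median; that margin is on the change of level alone. On this step: -10.8 kcal/mol less 7.8 kcal/mol gives -18.6 kcal/mol; at B3LYP-D3(BJ)/def2-SVP the calculation gives -18.5 kcal/mol, a gap of 0.1 kcal/mol, inside the margin.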